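`C[N:1](C)Cc1cc(F)cc(F)c1.N#C[CH2:6][Br:4]`

Let us start with what sits on the board. The nitrogen N1 carries two methyl groups and a methylene arm that leads to a benzene ring, and that ring bears two fluorine atoms. The carbon C6 is a methylene carbon with two substituents of interest: the cyano group and the bromine Br4. We write the step as drawn: `C[N:1](C)Cc1cc(F)cc(F)c1.N#C[CH2:6][Br:4]>>C[N+:1](C)(Cc1cc(F)cc(F)c1)[CH2:6]C#N.[Br-:4]`. The step drawn here, read from left to right, is a Menshutkin reaction (an amine with an alkyl halide). We read two changes off the drawing: N1-C6 forms and C6-Br4 breaks. On the right-hand side N1 bears a formal positive charge, and Br4 stands alone as bromide.

What would someone expect from these structures alone? The forecaster pictured a single passage through one transition state, with the new bond forming while the old one breaks. The forecaster reasoned that the two fluorine atoms should make N1 somewhat less nucleophilic. It reasoned that the cyano group should strongly activate C6 and that bromide should leave readily. The barrier was expected to come out a little lower than for an unactivated alkyl bromide. The forecaster argued that C6 could tolerate partly carbanionic character, so the nitrogen-carbon bond should change earlier than the carbon-bromine bond. The forecaster reasoned that charge separation from neutral partners would make the step endergonic, so the transition state should sit past the midpoint, toward the product side.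

Now we turn to the calculation, and first to its conventions: barriers are counted from the complex of the two partners; the geometries were optimised in that medium too; unless something else is named they are given in electronic energy, in a conductor-like polarizable continuum model of acetonitrile, at B3LYP-D3(BJ)/ma-def2-SVP (with p functions on hydrogen). Bond orders are Wiberg bond orders in the IAO basis and charges are IAO charges.

How many stages does the path have? The blind forecast that the path would run in one stage holds: the path runs in one stage.

How high is the pass? The calculation gives an 8.4 kcal/mol barrier in electronic energy above the complex of the two partners at B3LYP-D3(BJ)/ma-def2-SVP (with p functions on hydrogen) in a conductor-like polarizable continuum model of acetonitrile. Beside it we write a 15.1 kcal/mol barrier in electronic energy above the complex of the two partners at ωB97M-V/def2-TZVP//B3LYP-D3(BJ)/ma-def2-SVP (with p functions on hydrogen) in a conductor-like polarizable continuum model of acetonitrile. The blind forecast of 18.0 kcal/mol for the barrier in electronic energy above the complex of the two partners at B3LYP-D3(BJ)/ma-def2-SVP (with p functions on hydrogen) in a conductor-like polarizable continuum model of acetonitrile lies 9.6 kcal/mol over the calculated value.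

Where does the transition state lie? The transition state lies at 40% of the stretch of the path in which the bonds change. The blind forecast that the transition state would be late does not hold: judged by how far the bond changes have come, the transition state is early.

Now the sequence of the two bond changes: the forecast that N1-C6 would change before C6-Br4 along the path has the numbers leaning against it: the bond orders below put C6-Br4 ahead, though not by enough on every measure for a firm call.

We look at N1, C6 and Br4 next: 49% into the stretch of the path in which the bonds change, the electronic energy at B3LYP-D3(BJ)/ma-def2-SVP (with p functions on hydrogen) in a conductor-like polarizable continuum model of acetonitrile stands at 7.8 kcal/mol above the complex of the two partners; N1-C6 is 2.15 Å long (bond order 0.39), C6-Br4 is 2.48 Å long (0.42). We stay with N1-C6 and C6-Br4: 98% into that stretch the energy stands at -13.6 kcal/mol; N1-C6 is 1.62 Å long (bond order 0.85), C6-Br4 is 2.91 Å long (0.05). The point at 98% of that stretch is not the path's end: its energy stands 9.4 kcal/mol above the minimum at the product end of the path. Last comes a reaction energy in electronic energy between the minima at the two ends of the path at B3LYP-D3(BJ)/ma-def2-SVP (with p functions on hydrogen) in a conductor-like polarizable continuum model of acetonitrile that comes to -23.0 kcal/mol. The blind forecast that the step would run uphill does not hold in electronic energy at this level.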